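`C[C@@H:3]1[C:6](=[O:9])[CH2:1][CH:8]=[C:4]1c1ccc(Br)cc1`

Study notes on one step. The bonds to track are C3-C6 and C1-C6, read off this drawing: `C[C@@H:3]1[C:6](=[O:9])[CH2:1][CH:8]=[C:4]1c1ccc(Br)cc1>>C/[CH:3]=[C:4](\c1ccc(Br)cc1)[CH:8]=[CH2:1].[C-:6]#[O+:9]`.

The step drawn here, read from left to right, is a cheletropic loss of carbon monoxide from a cyclic ketone to a diene.

The left side is one molecule, a five-membered ring made of C3, C6, C1, C8 and C4. C6 is the ketone carbon, with O9 on it by a double bond, and the ring's carbon-carbon double bond lies between C8 and C4. The right side is two molecules: the open-chain diene `[CH2:1]=[CH:8]/[C:4](=[CH:3]/C)c1ccc(Br)cc1` and carbon monoxide, `[C-:6]#[O+:9]`. C3-C6 breaks and C1-C6 breaks, and these are the two ring bonds at C6. The drawing has no new bond between atoms that were unbonded on the left. C6 ends up bonded to O9 alone, by a triple bond, with a formal minus charge on C6 and a formal plus charge on O9. The four carbons left behind form the chain C3, C4, C8, C1. In that chain, C3-C4 rises to a double bond, C8-C1 rises to a double bond, and C4-C8 drops to a single bond. C3 carries the methyl group and is a stereocentre on the left. On the right it is an alkene carbon, with the methyl group on the same side of C3-C4 as the para-bromophenyl group on C4. C1 is a methylene carbon on both sides, and on the right it is the end of the diene.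

A reaction energy here is the product side's energy less the reactant side's, taken between the separate, relaxed molecules of the two sides; in this class one molecule becomes two; geometries, harmonic frequencies and energies are all computed at B3LYP-D3(BJ)/def2-SVP in the gas phase; each species counts as an ideal gas at 1 atm, 298.15 K. This step has an electronic reaction energy of 30.5 kcal/mol; in free energy it stands at 15.0 kcal/mol: a correction of -15.5 kcal/mol. One molecule ends as two, so vibration has turned into free motion: the entropy term alone comes to -12.7 kcal/mol; zero-point energy and thermal enthalpy make up the other -2.8 kcal/mol of the correction. Over all 8,144 computed steps in which one molecule becomes two, whatever their class, none larger than 24 non-hydrogen atoms, the corrections centre on a median of -15.1 kcal/mol, with four in five between -17.1 kcal/mol and -13.3 kcal/mol; a step of an unknown class can go by this: take 15.1 kcal/mol off its electronic reaction energy, give or take 2.0 kcal/mol. That margin comes from the steps counted, most of which lose a small molecule, and does not hold for every class: many steps that split a molecule take off about 18 kcal/mol. The 454 steps counted for this class have their median correction at -14.8 kcal/mol, and four in five of the corrections lie between -15.3 kcal/mol and -14.1 kcal/mol; the step told here stands under that range. The finer rule puts the reaction energy in free energy of a further step of the class at its electronic reaction energy less 14.8 kcal/mol, margin 0.7 kcal/mol (how far that range reaches from its median); what the margin covers is the correction's spread, not the error of a reaction energy. This step by the coarser rule: 15.4 kcal/mol, against 15.0 kcal/mol from the calculation, a gap of 0.4 kcal/mol, inside that rule's margin of 2.0 kcal/mol. Worked with the class's median, 30.5 kcal/mol less 14.8 kcal/mol comes to 15.7 kcal/mol, 0.7 kcal/mol from the computed 15.0 kcal/mol, inside the class's margin of 0.7 kcal/mol; here the coarser rule comes nearer; since the class's margin is the longer side of the class's range, a step beyond the end nearer the median can still lie inside that margin. With the geometries unchanged, a better level, ωB97M-V/def2-TZVP, gives this step an electronic reaction energy of +25.1 kcal/mol.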